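`O=[C:6]=[CH:2]Cl.Fc1cc(F)cc([CH:5]=[O:9])c1`

Chlorine sits on C2 of the ketene `O=[C:6]=[CH:2]Cl`, and the aldehyde carbon C5 carries the group that varies: a difluorophenyl ring in `[O:9]=[CH:5]c1cc(F)cc(F)c1`, a dioxolanyl ring in `[O:9]=[CH:5]C1OCCO1`. Each product is a four-membered lactone. The bonds C2-C5 and C6-O9 form, while C2-C6 and C5-O9 each drop to a single bond. The varied group stands directly on a reacting atom, and everything else in the two reactions is identical.

From the structures the forecaster reasoned that the aldehyde oxygen O9 would attack C6 as a nucleophile. The forecaster reasoned that the carbonyl of the aryl aldehyde would give up its conjugation with the ring at the transition state, and it reasoned that the two fluorines would make O9 a poorer donor toward C6. The dioxolanyl group would have no such conjugation to lose. Its two ring oxygens should make C5 electrophilic and should deplete O9 only mildly. The forecaster expected the dioxolanyl member to have the lower barrier and guessed the gap.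

Energies are given in electronic energy at ωB97M-V/def2-TZVP//B3LYP-D3(BJ)/def2-SVP in the gas phase, unless something else is named, and a barrier is counted from the separated molecules. The blind forecast that the 1,3-dioxolan-2-yl member would have the lower barrier holds: the barrier in electronic energy above the separated molecules at ωB97M-V/def2-TZVP//B3LYP-D3(BJ)/def2-SVP in the gas phase for the 1,3-dioxolan-2-yl member, 14.5 kcal/mol, is lower than that for the 3,5-difluorophenyl member, 19.1 kcal/mol. As to the size of the gap, the blind forecast of 2.5 kcal/mol for the gap by which the 1,3-dioxolan-2-yl member would lie below the other, both barriers taken in electronic energy above the separated molecules at ωB97M-V/def2-TZVP//B3LYP-D3(BJ)/def2-SVP in the gas phase, came out 2.1 kcal/mol too small. In the calculation, the barrier in electronic energy above the separated molecules at ωB97M-V/def2-TZVP//B3LYP-D3(BJ)/def2-SVP in the gas phase of the 1,3-dioxolan-2-yl member lies 4.6 kcal/mol below that of the 3,5-difluorophenyl member.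

At the transition state the next bond to ask about is C2-C5, the one that ends on the varied carbon. C2-C5 at the transition state of the 3,5-difluorophenyl member, 2.46 Å, is longer than that bond at the transition state of the 1,3-dioxolan-2-yl member, 2.20 Å. Then comes C6-O9, the bond from the aldehyde oxygen to the central ketene carbon. C6-O9 at the transition state of the 1,3-dioxolan-2-yl member, 2.00 Å, is longer than that bond at the transition state of the 3,5-difluorophenyl member, 1.72 Å. Bond orders are Wiberg bond orders in the IAO basis, at B3LYP-D3(BJ)/def2-SVP. On average the two forming bonds stand at 34% of their change in bond order at the transition state of the 3,5-difluorophenyl member, and on average the two forming bonds stand at 29% of their change in bond order at the transition state of the 1,3-dioxolan-2-yl member. At the transition state of the 3,5-difluorophenyl member, C2-C5 is less advanced than C6-O9. As for the place of the saddle point on the path, the transition state is early in both members. How evenly do the bonds change in the two members? The synchronicity at the transition state of the 1,3-dioxolan-2-yl member, 0.93, is larger than that at the transition state of the 3,5-difluorophenyl member, 0.66. The step ends in the lactone: the reaction energy in electronic energy between the separate, relaxed molecules of the two sides at ωB97M-V/def2-TZVP//B3LYP-D3(BJ)/def2-SVP in the gas phase for the 1,3-dioxolan-2-yl member, -41.7 kcal/mol, is lower than that for the 3,5-difluorophenyl member, -34.8 kcal/mol. Beside the barriers above stands a second pair: the barrier in electronic energy above the separated molecules at B3LYP-D3(BJ)/def2-SVP in the gas phase for the 1,3-dioxolan-2-yl member, 10.0 kcal/mol, is lower than that for the 3,5-difluorophenyl member, 13.1 kcal/mol. How does the barrier go with the C6-O9 distance at the transition state? In this pair the lower barrier in electronic energy above the separated molecules at ωB97M-V/def2-TZVP//B3LYP-D3(BJ)/def2-SVP in the gas phase goes with the longer C6-O9 distance at the transition state.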